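`C[C:2](C)([CH:7]=O)[C:5]1(C)C[CH2:4]1`

I start with what sits where. C2 is a quaternary carbon: it carries two methyl groups, the formyl carbon C7 and the ring carbon C5. C5 is quaternary as well. It carries one methyl group and belongs to a three-membered ring. C4 is a methylene carbon in that same ring, and the third ring member is another methylene carbon with no label. C7 is the aldehyde carbon, with its oxygen and its hydrogen.

I write the reaction down: `C[C:2](C)([CH:7]=O)[C:5]1(C)C[CH2:4]1>>C[C:2](C)=[C:5](C)C[CH2:4][CH:7]=O`.

Now the right-hand side. C2 still has its two methyl groups. C5 still has its methyl group. The ring is gone, and C2 and C5 are joined by a double bond. C7 keeps its oxygen and now hangs on C4. So the chain runs from C5 through the unlabelled methylene carbon to C4 and on to C7.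

I count the changes. C4-C7 forms. C5-C4 breaks. C2-C7 breaks. C5-C2 rises to a double bond. Four atoms carry all of this: C2, C7, C4 and C5. The formyl carbon leaves one carbon and ends up on another, and the ring opens.

What would one expect from these structures alone? The forecaster argued that the adjacent carbonyl would weaken C2-C7. The forecaster reasoned that breaking it would leave a tertiary centre at C2 next to the ring, and that such a centre should drive the ring to open. So C5-C4 should give way only once C2-C7 had stretched, and C4-C7 should close only once C4 was free of the ring. The forecaster concluded that C2-C7 would change first, with the other two bonds coming in a later phase. The path should then run through one saddle but in two stages. The forecaster pictured a central transition state, with C2-C7 stretched and the ring still largely intact. The forecaster reasoned that the barrier should be high, since stretching a strong carbon-carbon bond would be the heavy work. Opening of the ring and the new double bond should repay that work only in part at the saddle.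

Now I test all that against the calculation. I fix the conventions. Energies are given in electronic energy at B3LYP-D3(BJ)/def2-SVP in the gas phase, unless something else is named, and a barrier is counted from the minimum at the reactant end of the path. By bond order is meant the Wiberg bond order in the IAO basis, by charge the IAO charge.

I walk the path from the reactant end. At each stop I want three bonds with their lengths and bond orders: the new one, the ring bond and the old bond to the formyl carbon. Here is my opening stop on the climb. 26% into the stretch of the path in which the bonds change, the electronic energy at B3LYP-D3(BJ)/def2-SVP in the gas phase stands at 42.8 kcal/mol above the minimum at the reactant end of the path; C4-C7 is 2.24 Å long (bond order 0.20), C5-C4 is 1.89 Å long (0.65), C2-C7 is 1.56 Å long (0.89).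

Next I go to the top. Where does the transition state lie? The transition state lies at 48% of the stretch of the path in which the bonds change. On where the saddle sits, the blind forecast that the transition state would be central holds: judged by how far the bond changes have come, the transition state is central. I also want the state of the old bond at that spot, set against the other two. At the transition state, C2-C7 is less advanced than C4-C7. C5-C4 is further along than C2-C7 at the transition state.

How high is the top? The climb comes out as a barrier of 55.5 kcal/mol in electronic energy above the minimum at the reactant end of the path at B3LYP-D3(BJ)/def2-SVP in the gas phase. Beside it stands a barrier of 58.5 kcal/mol in electronic energy above the minimum at the reactant end of the path at ωB97M-V/def2-TZVP//B3LYP-D3(BJ)/def2-SVP in the gas phase. The blind forecast of 50.0 kcal/mol for the barrier in electronic energy above the minimum at the reactant end of the path at B3LYP-D3(BJ)/def2-SVP in the gas phase came out 5.5 kcal/mol too low.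

I step past the saddle and look at the same three bonds again. 51% into the stretch of the path in which the bonds change, the electronic energy at B3LYP-D3(BJ)/def2-SVP in the gas phase stands at 55.0 kcal/mol above the minimum at the reactant end of the path; C4-C7 is 1.93 Å long (bond order 0.61), C5-C4 is 2.07 Å long (0.20), C2-C7 is 1.68 Å long (0.69). The point at 51% of that stretch is not the path's end: its energy stands 62.4 kcal/mol above the minimum at the product end of the path. The calculation finds a reaction energy in electronic energy between the minima at the two ends of the path at B3LYP-D3(BJ)/def2-SVP in the gas phase that comes to -7.4 kcal/mol.

Do the bonds change together or one after the other? C5-C4 reaches half of its change at 37% of the stretch of the path in which the bonds change. C4-C7 reaches half of its change at 46% of that stretch. C2-C7 reaches half of its change at 64% of that stretch. I put the new bond and the old bond side by side: along the path C4-C7 changes before C2-C7. The blind forecast that C2-C7 would change before C5-C4 along the path does not hold: along the path C2-C7 lags behind C5-C4. As for the form of the path, the forecast that the path would run in two stages does not hold: along the path the bonds change in one stage.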